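Read from the structures as drawn, the step is `C[C:2](C)(OC(F)(F)F)[C:6](=O)[N:5]=[N+:9]=[N-:1]>>C[C:2](C)(OC(F)(F)F)[N:5]=[C:6]=O.[N:9]#[N:1]`. As drawn, from left to right, this step is a Curtius rearrangement.

On the left stands one molecule, `C[C:2](C)(OC(F)(F)F)[C:6](=O)[N:5]=[N+:9]=[N-:1]`, an acyl azide. Its carbonyl carbon, C6, is bonded to C2 and to N5, the inner end of the azide chain N5, N9, N1. C2 is a quaternary carbon: besides C6 it bears two methyl groups and the oxygen of a trifluoromethoxy group. The azide chain carries formal charges, plus on N9 and minus on N1. On the right stand two molecules: `C[C:2](C)([N:5]=[C:6]=O)OC(F)(F)F`, an isocyanate, and dinitrogen, `[N:9]#[N:1]`, which holds N9 and N1. One bond is new on the product side, C2-N5. Two bonds are gone: C2-C6 and N5-N9, the second of them drawn double in the azide. C6-N5, drawn single on the left, rises to a double bond. N9-N1, drawn double on the left, is a triple bond in dinitrogen. C6 is the central carbon of the isocyanate group, and C2 bears that group through N5. Neither product carries a formal charge.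

The level is B3LYP-D3(BJ)/def2-SVP in the gas phase, for geometries and harmonic frequencies too; throughout this class one molecule becomes two; each reaction energy is the difference between the separate, relaxed molecules of the two sides: what the product side has, less what the reactant side has; each species counts as an ideal gas at 1 atm, 298.15 K. This step's reaction energy: -48.0 kcal/mol in electronic energy, -61.0 kcal/mol in free energy; the correction is -13.0 kcal/mol. The entropy term alone comes to -11.4 kcal/mol: two molecules move and turn freely where one did, and what was vibration is now free motion; zero-point energy and thermal enthalpy make up the other -1.6 kcal/mol of the correction. Over 8,144 computed steps of every class in which one molecule becomes two (up to 24 non-hydrogen atoms), the corrections centre on a median of -15.1 kcal/mol, with four in five between -17.1 kcal/mol and -13.3 kcal/mol; so a step of no known class is estimated by its electronic reaction energy less 15.1 kcal/mol, with 2.0 kcal/mol as the margin. That margin comes from the steps counted, most of which lose a small molecule, and does not hold for every class: many steps that split a molecule take off about 18 kcal/mol. -12.7 kcal/mol is the median correction of 224 counted steps of this one class; four in five of them lie from -13.3 kcal/mol to -12.0 kcal/mol; this step's own correction lies inside that range. For a further step of the class: take 12.7 kcal/mol off its electronic reaction energy to obtain the one in free energy; margin 0.7 kcal/mol, as far as that range reaches from the median; the margins told here describe the correction's spread, not the reaction energy's accuracy. This step by the coarser rule: -63.1 kcal/mol, against -61.0 kcal/mol from the calculation, a gap of 2.1 kcal/mol, outside that rule's margin of 2.0 kcal/mol. Worked with the class's median, -48.0 kcal/mol less 12.7 kcal/mol comes to -60.7 kcal/mol, 0.3 kcal/mol from the computed -61.0 kcal/mol, inside the class's margin of 0.7 kcal/mol; here the class's rule comes nearer. For steps of this kind the more reliable ωB97M-V/def2-TZVP puts the electronic reaction energy about 9 kcal/mol lower than B3LYP-D3(BJ)/def2-SVP does, which would make it about -57 kcal/mol for this step.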